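`F[C:6]([CH:9]=[CH2:8])=[CH2:1].COC(=O)[C:5](F)=[CH2:7]>>COC(=O)[C@:5]1(F)[CH2:1][C:6](F)=[CH:9][CH2:8][CH2:7]1`

`F[C:6]([CH:9]=[CH2:8])=[CH2:1].COC(=O)[C:5](SC)=[CH2:7]>>COC(=O)[C@:5]1(SC)[CH2:1][C:6](F)=[CH:9][CH2:8][CH2:7]1`

Each of the two reactions drawn here, read from left to right, is a Diels-Alder reaction.

The fluoro member and the methylthio member start from the same diene: a chain of four carbons in the sequence C1, C6, C9, C8, with double bonds at C6-C1 and C8-C9 and a fluorine atom on C6. In both, the partner is an alkene, C7-C5, whose methylene end is C7 and whose other carbon, C5, bears a methyl ester group. The bond changes are the same in both reactions. C1-C5 forms and C8-C7 forms, and a six-membered ring of C1, C6, C9, C8, C7 and C5 closes. C7-C5, C6-C1 and C8-C9 each drop to a single bond, and C9-C6 rises to a double bond. No two atoms bonded in the reactants are parted in the products. The one group that differs stands on C5: a fluorine atom in the fluoro member, a methylthio group attached through sulfur in the methylthio member. It therefore sits directly on a reacting atom, one that gains a new bond. Each product is a cyclohexene whose ring double bond is C9-C6, with fluorine on C6. In it, C5 is a ring carbon bearing the ester group and the changed group, and C1 separates C5 from C6.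

Gaps of 1.0 kcal/mol or less are left uncalled; each structure is the one optimised at B3LYP-D3(BJ)/def2-SVP, whatever the level of its energy; either member's barrier starts from the separated molecules; electronic energy and the gas phase apply to every barrier here. At B3LYP-D3(BJ)/def2-SVP the barrier is 13.6 kcal/mol for the fluoro member and 7.4 kcal/mol for the methylthio member, a gap of 6.2 kcal/mol with the methylthio member as the lower. The barriers at ωB97M-V/def2-TZVP are 20.2 kcal/mol for the fluoro member and 16.1 kcal/mol for the methylthio member, a gap of 4.1 kcal/mol with the methylthio member as the lower. From B3LYP-D3(BJ)/def2-SVP to ωB97M-V/def2-TZVP the fluoro member's barrier moves by +6.6 kcal/mol and the methylthio member's by +8.7 kcal/mol; the gap between the two, counted as the methylthio member's barrier less the fluoro member's, changes from -6.2 kcal/mol to -4.1 kcal/mol, by 2.1 kcal/mol. Among 3,504 counted pairs that 3,747 reactions of the class form, the median size of a barrier's move is 6.8 kcal/mol, that of a gap's move 0.4 kcal/mol; 0.8 kcal/mol or less is the move of eight gaps in ten; among the 2,050 pairs with a called gap at B3LYP-D3(BJ)/def2-SVP the order is the same at ωB97M-V/def2-TZVP for 1,708, the other way round for 3 and too close to call for 339; this pair is among those counted. If a further pair of this class is in question, the gap at B3LYP-D3(BJ)/def2-SVP carries over to ωB97M-V/def2-TZVP as it is, within 0.8 kcal/mol in eight cases of ten; against a gap's 0.4 kcal/mol, a barrier's own median move is 6.8 kcal/mol: twice as much or more; these numbers leave aside how near either level comes to the truth. With 2.1 kcal/mol, the move of this pair's gap lies beyond the allowance of 0.8 kcal/mol; and the order stands: the lower barrier is the methylthio member's at B3LYP-D3(BJ)/def2-SVP and at ωB97M-V/def2-TZVP.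

How often such an estimate holds was counted on some computed cases of the class; for further cases it may hold less often.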